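Look at the two molecules as drawn before you think about any energy. The diene `Cl[C:4]1=[CH:8][CH:2]=[CH:5]CC1` is a six-membered ring, and its chlorine sits on C4, one end of the diene unit; the other end, C5, carries a hydrogen and is joined to a ring methylene. In `[CH2:1]=[CH:9]C=O` the aldehyde group sits on C9, and C1 is a plain methylene end. Which bonds must change? C4-C9 forms and C5-C1 forms, while C8-C2 rises to a double bond and C4-C8, C2-C5 and C1-C9 drop to single bonds. In the product `O=C[C@@H]1C[C@@H]2C=C[C@@]1(Cl)CC2` the chlorine stands on a bridgehead carbon next to the carbon that bears the aldehyde.

How high would you put the barrier from the structures alone? The forecaster reasoned that the aldehyde activates the alkene while the chlorine helps the diene only weakly. The forecaster argued that a diene locked in a ring should pay no price for reaching the reactive shape. It reasoned that the fully substituted carbon created at C4 should push the barrier up somewhat within the usual range. For the reaction energy the forecaster thought that trading two pi bonds for two sigma bonds should release a good deal of energy, and it expected the bicyclic skeleton and the bridgehead chlorine to take some of that back.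

Now a convention for the numbers: barriers are counted from the separated molecules; unless something else is named they are given in electronic energy, in the gas phase, at ωB97M-V/def2-TZVP//B3LYP-D3(BJ)/def2-SVP. For the endo saddle point, with its ring of six reacting atoms and the aldehyde's carbonyl group s-cis to the reacting double bond beside it, the calculation finds a 16.4 kcal/mol barrier in electronic energy above the separated molecules at ωB97M-V/def2-TZVP//B3LYP-D3(BJ)/def2-SVP in the gas phase. On that height, the blind forecast of 17.0 kcal/mol for the barrier in electronic energy above the separated molecules at ωB97M-V/def2-TZVP//B3LYP-D3(BJ)/def2-SVP in the gas phase was 0.6 kcal/mol too high, which counts as a hit. The product side lies at a reaction energy in electronic energy between the separate, relaxed molecules of the two sides at ωB97M-V/def2-TZVP//B3LYP-D3(BJ)/def2-SVP in the gas phase that comes to -37.1 kcal/mol. The blind forecast of -30.0 kcal/mol for the reaction energy in electronic energy between the separate, relaxed molecules of the two sides at ωB97M-V/def2-TZVP//B3LYP-D3(BJ)/def2-SVP in the gas phase was 7.1 kcal/mol too high.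

From where else can you count? The two partners form a complex, and from there the same saddle point means a 19.6 kcal/mol barrier in electronic energy above the complex of the two partners at ωB97M-V/def2-TZVP//B3LYP-D3(BJ)/def2-SVP in the gas phase. At the level of the geometry itself, counted from the complex of the two partners the barrier in electronic energy at B3LYP-D3(BJ)/def2-SVP in the gas phase is 5.4 kcal/mol higher than counted from the separated molecules. The depth of the complex is no sharp number here: in a double-zeta basis close partners borrow each other's basis functions, and that lowers both the complex and the transition state by a few kcal/mol against the separated molecules.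

What do other levels make of the same geometries? Here you read that with the saddle point and the minima on both sides kept as optimised at B3LYP-D3(BJ)/def2-SVP, the barrier in electronic energy above the separated molecules in the gas phase comes to 8.6 kcal/mol at B3LYP-D3(BJ)/def2-SVP, 12.0 kcal/mol at M06-2X/6-31G(d), 15.4 kcal/mol at M06-2X/def2-TZVP, 6.9 kcal/mol at PBE0-D3(BJ)/def2-SVP and 16.4 kcal/mol at ωB97M-V/def2-TZVP. Take the shifts one at a time: in electronic energy in the gas phase, the change from B3LYP-D3(BJ)/def2-SVP to M06-2X/6-31G(d)//B3LYP-D3(BJ)/def2-SVP raises the barrier, counted from the separated molecules, by 3.4 kcal/mol. With the same functional and another basis, in electronic energy in the gas phase, the change from B3LYP-D3(BJ)/def2-SVP to M06-2X/def2-TZVP//B3LYP-D3(BJ)/def2-SVP raises the barrier, counted from the separated molecules, by 6.8 kcal/mol. And for the remaining functional, in electronic energy in the gas phase, the change from B3LYP-D3(BJ)/def2-SVP to PBE0-D3(BJ)/def2-SVP//B3LYP-D3(BJ)/def2-SVP lowers the barrier, counted from the separated molecules, by 1.8 kcal/mol.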